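Student: How high is the barrier when the hydroperoxy oxygen in `O=[C:9]1O[CH:7]1[CH:5](O)[O:8]O` moves over to the carbonyl carbon, and what does the transition state look like?

Tutor: Let us start where somebody started who had only the drawings. On seeing the structures, the forecaster pictured a shift of the hydroperoxy group from a saturated carbon to an acyl carbon, coupled to the opening of the small lactone ring. The forecaster reasoned that several things should help the step along. It reasoned that opening the small ring would release energy and that the hydroxyl group on C5 would support the developing double bond. The forecaster thought that the hydroperoxy oxygen could act both as a leaving group and as a nucleophile toward the carbonyl carbon. Against this, the forecaster argued that an oxygen bridging two carbons in a small cyclic array would have poor overlap, and that breaking a carbon-carbon bond would be costly. Weighing the two sides, the forecaster expected a barrier that could still be crossed. For the geometry, the forecaster reasoned that an energetically favourable step through a tight cyclic array should have a central transition state. It expected both breaking bonds to be clearly stretched there, and it guessed that the carbon-carbon bond would be the longer of the two.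

Now read the drawings yourself with the labels in place: `O=[C:9]1O[CH:7]1[CH:5](O)[O:8]O>>O=[C:9](O/[CH:7]=[CH:5]\O)[O:8]O`. In the reactant, C9 is the carbonyl carbon of a three-membered ring that also holds an oxygen and C7. C7 carries C5, and C5 bears a hydroxyl group and the hydroperoxy group through O8. On the way to `O=[C:9]([O:8]O)O/[CH:7]=[CH:5]\O`, C9-O8 forms, C7-C9 breaks, C5-O8 breaks, and C5-C7 rises to a double bond. The reacting atoms C9, C7, C5 and O8 form a ring of four atoms at the transition state.

Take the carbon-carbon bond of the lactone ring to begin with. The optimised structures have C7-C9 at 1.45 Å at the reactant end of the path and C7-C9 at 1.52 Å at the transition state. On this distance, the forecast of 2.05 Å for C7-C9 is 0.53 Å longer than the calculated value.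

Next comes the bond from which the oxygen departs. Here the calculation finds C5-O8 at 1.43 Å at the reactant end of the path and C5-O8 at 2.09 Å at the transition state. The forecast of 1.95 Å for C5-O8 is 0.14 Å shorter than the calculated value and counts as a hit. The new bond is part of the same geometry, with C9-O8 at 1.58 Å and C9-O8 at 1.37 Å at the product end of the path.

Lengths tell only part of how far each bond has come, and bond orders tell the rest. A word on what they mean: bond orders are Wiberg bond orders in the IAO basis and charges are IAO charges, at B3LYP-D3(BJ)/def2-SVP. Bond by bond, C5-O8 has covered 69% of the way to its product bond order at the transition state, and C9-O8 has covered 64% of the way to its product bond order. For the ring bond, C7-C9 has covered 18% of the way to its product bond order. In the sequence of events, along the path C7-C9 lags behind C5-O8, and along the path C9-O8 changes before C7-C9. On average the three forming and breaking bonds stand at 50% of their change in bond order at the transition state. As for where the saddle point lies between the two ends, the blind forecast that the transition state would be central holds: this is a central transition state.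

That leaves your question about the energy. The convention comes before the value: the level is M06-2X/def2-TZVP//B3LYP-D3(BJ)/def2-SVP in the gas phase and the energies are given in electronic energy, unless something else is named; a barrier is counted from the minimum at the reactant end of the path. The two ends of the path are separated by a reaction energy of -17.2 kcal/mol in electronic energy between the minima at the two ends of the path at M06-2X/def2-TZVP//B3LYP-D3(BJ)/def2-SVP in the gas phase. For the climb to the four-membered array, the computed result is a barrier in electronic energy above the minimum at the reactant end of the path at M06-2X/def2-TZVP//B3LYP-D3(BJ)/def2-SVP in the gas phase that comes to 49.1 kcal/mol. Set against that value, the blind forecast of 34.0 kcal/mol for the barrier in electronic energy above the minimum at the reactant end of the path at M06-2X/def2-TZVP//B3LYP-D3(BJ)/def2-SVP in the gas phase lies 15.1 kcal/mol under the calculated value.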